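`C=C[C:8]#[N+:4][O-:2].c1coc([CH:7]=[O:3])n1>>C=C[C:8]1=[N:4][O:2][C@@H:7](c2ncco2)[O:3]1`

`[CH:8]#[N+:4][O-:2].c1coc([CH:7]=[O:3])n1>>c1coc([C@H:7]2[O:2][N:4]=[CH:8][O:3]2)n1`

The two reactions shown share their class: either one, taken from left to right as drawn, is a 1,3-dipolar cycloaddition of a nitrile oxide to a carbonyl group.

One change between the two structures: the group on C8, vinyl in the vinyl member and hydrogen in the hydrogen member. Left-hand side, both members: two separate molecules. One is the nitrile oxide, a chain C8, N4, O2 with a triple bond between C8 and N4, a formal plus on N4 and a formal minus on O2. The other is the same aldehyde in both members, its carbonyl carbon C7 double-bonded to O3 and carrying an oxazole ring. Right-hand side, both members: one molecule, with a new ring of five atoms running C8, N4, O2, C7, O3. Two bonds form: C8-O3 and O2-C7. C8-N4 is a double bond on this side, where the left-hand side has a triple bond. O3-C7 drops to a single bond. Both formal charges are gone. Where the changed group sits: on C8 on both sides, directly on an atom whose bonds change. On the left it is attached to the end of the nitrile oxide chain; on the right it is attached to the ring carbon between N4 and O3.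

Two reaction energies within 1.0 kcal/mol of each other are too close to call; otherwise the more negative one is named as the lower; the four reaction energies are electronic energies, computed for the gas phase; at neither level is a structure relaxed again: reactants and products stand as optimised at B3LYP-D3(BJ)/def2-SVP; either member's reaction energy is a difference between the separate, relaxed molecules of the two sides: right-hand side less left-hand side. At M06-2X/def2-TZVP the vinyl member shows a reaction energy of -37.3 kcal/mol, the hydrogen member one of -35.7 kcal/mol: the vinyl member is lower in reaction energy by 1.6 kcal/mol. At ωB97M-V/def2-TZVP the reaction energy of the vinyl member is -39.7 kcal/mol and that of the hydrogen member -37.1 kcal/mol: the vinyl member is lower in reaction energy by 2.6 kcal/mol. The difference, the hydrogen member's reaction energy less the vinyl member's, is what a formal exchange would cost or give: the hydrogen member's reaction forwards together with the vinyl member's backwards. As the level changes, the vinyl member's reaction energy shifts by -2.4 kcal/mol, the hydrogen member's by -1.4 kcal/mol: the difference goes from +1.6 kcal/mol to +2.6 kcal/mol, a change of 1.0 kcal/mol. For 42 pairs from 42 reactions of the class, by size, reaction energies shift by 1.8 kcal/mol in the median and differences change by 1.2 kcal/mol; eight in ten differences change by no more than 1.5 kcal/mol; of 39 pairs with a lower member at M06-2X/def2-TZVP, that member is still the lower at ωB97M-V/def2-TZVP in 39, the other one in none, and the call is too close in none; this pair is part of that count. On a further pair from this class, take the difference at ωB97M-V/def2-TZVP to be its value at M06-2X/def2-TZVP: within 1.5 kcal/mol of that value eight times out of ten; of the 39 ranked pairs the ranking survives in 39; single reaction energies are shifted more, but less than twice as much: 1.8 kcal/mol against 1.2 kcal/mol in the median; what is measured is the change of level, not the error of either level. This pair: a change of 1.0 kcal/mol in the difference, within the 1.5 kcal/mol that covers eight pairs in ten; the vinyl member stays the lower member, at M06-2X/def2-TZVP and at ωB97M-V/def2-TZVP.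

How often such an estimate holds was counted on some computed cases of the class; for further cases it may hold less often.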